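`[CuH:3]<-1(<-[CH:1](=[CH2:4]1)Cc1cc2c(oc(=O)c([nH]2)=O)c(c1)OC)<-[C]1N(c2c(C)cccc2C)C=CN1c1c(C)cccc1C`

Our organic partner is a terminal alkene, C1-C4, held side-on by Cu3 at the end of a side chain. Here is the whole step: `[CuH:3]<-1(<-[CH:1](=[CH2:4]1)Cc1cc2c(oc(=O)c([nH]2)=O)c(c1)OC)<-[C]1N(c2c(C)cccc2C)C=CN1c1c(C)cccc1C>>[Cu:3](<-[C]1N(c2c(C)cccc2C)C=CN1c1c(C)cccc1C)[CH2:4][CH2:1]Cc1cc2c(oc(=O)c(=O)[nH]2)c(c1)OC`. A methylene group on C1 links the alkene to a fused ring system, a benzene ring carrying a methoxy group and sharing an edge with a six-membered ring that contains an oxygen, a nitrogen with its hydrogen, and two neighbouring carbonyl groups. At the start Cu3 carries a dixylyl imidazolylidene carbene, attached through the carbon between the nitrogens of a five-membered ring, and the same copper also holds H3. The source of both energies and geometries is OrbMol v2, which is a neural network potential; it was trained to reproduce ωB97M-V/def2-TZVPD, and a small network, taught at that level on copper hydride insertions that leave copper on the inner carbon and on like steps at other metals, but on none that leave copper on the end carbon, corrected both geometries and energies. By the drawing, C1-H3 forms, and Cu3-H3 and Cu3-C1 break. As drawn, the step is an insertion of an alkene into a copper-hydrogen bond that leaves copper on the end carbon. The end carbon here is C4, and C1 finishes as a methylene group carrying H3, while the fused rings, the methoxy group and the carbene come through the drawing untouched. The direction of addition was set by the drawing and not found by the calculation, and the direction with Cu3 on C1 is not told here. The drawing leaves several questions open. How far has the hydrogen travelled at the top? Does copper loosen its grip on C1 on the way up, or tighten it? What becomes of the alkene link? Which spin state was used? What does the step cost, and where does it end? Take the hydrogen first: Cu3-H3 is 1.59 Å at the outset and 1.61 Å at the top, and at the top C1-H3 comes to 1.60 Å. Copper and the alkene come next. Cu3-C1 moves from 2.12 Å at the outset to 2.04 Å at the top. C1-C4 moves from 1.37 Å at the outset to 1.45 Å at the top. No bond lengths are given for the end, as too few were checked. All three points were computed with paired spins, as a singlet. The zero is the starting minimum, in gas-phase electronic energy. The step crosses a 15.9 kcal/mol barrier. The barrier belongs to one starting conformer. The end lies 18.5 kcal/mol below the start. The electronic energies contain no zero-point energy, while a hydrogen moves in this step. No other reactive group of the molecule was tried. This is one step of the cycle, from a complex taken as formed.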